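`CC(C)[C:8](=[CH2:9])[N-:3][N+:2]#[C:5]C`

The bonds to make and to rework are C5-C9, C8-C9, N3-C8 and C5-N2, in the reaction `CC(C)[C:8](=[CH2:9])[N-:3][N+:2]#[C:5]C>>CC(C)[C:8]1=[N:3][N:2]=[C:5](C)[CH2:9]1`.

The step drawn here, read from left to right, is a 1,5-electrocyclisation of an N-vinyl nitrile imine.

What does the reactant hold? Its backbone is an open chain of five atoms, in the sequence C9, C8, N3, N2, C5. C9 is a methylene end with two hydrogens, joined to C8 by a double bond. C8 carries no hydrogen: it bears the isopropyl group, attached through its methine carbon, and a single bond to N3. N3 has a formal negative charge and N2 a formal positive charge, and a single bond joins these two nitrogens. N2 is bound to C5 by a triple bond, and C5 bears the methyl group. The two formal charges cancel, so the molecule as drawn is neutral overall.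

Which atoms have to meet? The two ends of the chain, C9 and C5, which have three atoms between them in the reactant. C5-C9 forms, and it is the one new bond of the step.

What becomes of the multiple bonds? C8-C9 drops to a single bond. N3-C8 rises to a double bond. C5-N2 drops to a double bond.

Does anything enter or leave? The two sides are isomers: one molecule gives one molecule, and every hydrogen stays on its carbon.

What is new in the product? The structure `C[C:5]1=[N:2][N:3]=[C:8](C(C)C)[CH2:9]1` has a five-membered ring of C5, C9, C8, N3 and N2, and it carries no formal charges. C9 is now a ring methylene bonded to two carbons.

B3LYP-D3(BJ)/def2-SVP, gas phase, for energies, geometries and harmonic frequencies alike; in this class one molecule passes through the saddle point, and both barriers count from the reactant at its lowest located minimum. The energy that vibrations keep at absolute zero, the zero-point energy, differs between starting point and saddle point: that difference is added. A correction of -0.7 kcal/mol leads from 18.0 kcal/mol in electronic energy to 17.3 kcal/mol with zero-point energy. Over 99 counted reactions of the class: a median of -0.7 kcal/mol, -0.8 kcal/mol to -0.5 kcal/mol for four in five. Taking 0.7 kcal/mol off the electronic barrier of each of these reactions gave the one with zero-point energy to within 0.2 kcal/mol in at least four cases in five: the margin to keep. Here: 17.3 kcal/mol with the median correction, 17.3 kcal/mol by the calculation: 0.0 kcal/mol apart, inside the margin.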